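`[CH3:9][OH:7].c1ccc(/[CH:4]=[N:2]/c2ncco2)cc1>>[CH2:9]=[O:7].c1ccc([CH2:4][NH:2]c2ncco2)cc1`

`[CH3:9][OH:7].CCC/[N:2]=[CH:4]/c1ccccc1>>[CH2:9]=[O:7].CCC[NH:2][CH2:4]c1ccccc1`

Taken from left to right as drawn, the one reaction is an uncatalysed transfer of two hydrogens from an alcohol to an imine and so is the other.

The single change between the oxazol-2-yl member and the propyl member is the group on N2: a five-membered oxazol-2-yl ring in the one, a propyl chain in the other. The left-hand side of each reaction holds methanol, in which C9 bears H9 and O7 bears H7, and an imine, in which a double bond joins C4 to N2 and C4 bears a phenyl ring. The right-hand side of each holds formaldehyde and a secondary amine. In both members, H9-C9 breaks and O7-H7 breaks on the methanol side, while H9-C4 forms and H7-N2 forms in the amine. C9-O7 rises to a double bond in formaldehyde, and C4-N2 drops to a single bond in the amine. The changed group is bonded directly to N2 on both sides: on the left, N2 bears no hydrogen; on the right, it bears H7. The group therefore stands on an atom whose bonds change. Its attached atom, the ring carbon between the ring oxygen and the ring nitrogen in the oxazol-2-yl member and the methylene end of the chain in the propyl member, lies next to N2. The remaining atoms of the group lie further off, and no bond of the group is formed or broken.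

The four numbers rest on the structures optimised at B3LYP-D3(BJ)/def2-SVP; for both members the reaction energy is taken between the separate, relaxed molecules of the two sides, right-hand side less left-hand side; only the level changes; the reaction energies stay electronic and in the gas phase; reaction energies are ranked with their signs, the more negative being the lower, and not ranked at 1.0 kcal/mol or less apart.

At B3LYP/def2-SVP, 1.4 kcal/mol is computed as the reaction energy of the oxazol-2-yl member, 4.2 kcal/mol as that of the propyl member; the two differ by 2.8 kcal/mol, with the oxazol-2-yl member the lower.

The reaction energies at B3LYP-D3(BJ)/def2-SVP are -0.5 kcal/mol (the oxazol-2-yl member) and 3.5 kcal/mol (the propyl member); the two differ by 4.0 kcal/mol, with the oxazol-2-yl member the lower.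

Subtracting the oxazol-2-yl member's reaction energy from the propyl member's gives the energy of a formal exchange: the propyl member's reaction forwards, the oxazol-2-yl member's backwards.

Putting B3LYP-D3(BJ)/def2-SVP in place of B3LYP/def2-SVP shifts the oxazol-2-yl member's reaction energy by -1.9 kcal/mol and the propyl member's by -0.7 kcal/mol; that takes the difference from +2.8 kcal/mol to +4.0 kcal/mol: a change of 1.2 kcal/mol.

From 154 reactions of this class 166 pairs were formed and counted: a pair's difference changes by a median of 0.2 kcal/mol, against 0.5 kcal/mol for a reaction energy alone, both as sizes; in eight pairs out of ten the change is 0.6 kcal/mol or less; of 115 pairs with a lower member at B3LYP/def2-SVP, that member is still the lower at B3LYP-D3(BJ)/def2-SVP in 107, the other one in none, and the call is too close in 8; this pair was itself counted.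

Looking ahead to the next pair of this class, no correction is applied: the difference at B3LYP/def2-SVP is taken over at B3LYP-D3(BJ)/def2-SVP, and eight times out of ten that misses by 0.6 kcal/mol or less; the ranking is kept in 107 of 115 ranked pairs; single reaction energies are shifted at least twice as much, 0.5 kcal/mol against 0.2 kcal/mol in the median; agreement between the two settings is counted; the accuracy of either level is a separate matter.

The rule, applied to this pair, misses by 1.2 kcal/mol, outside the 0.6 kcal/mol allowed; the ranking is the same both times: the oxazol-2-yl member lies lower at B3LYP/def2-SVP and at B3LYP-D3(BJ)/def2-SVP.

How often such an estimate holds was counted on some computed cases of the class; for further cases it may hold less often.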